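Which bonds have to be made and which broken in `FC(F)(F)/[CH:4]=[CH:2]/[CH:3]=[CH2:5].C[C:6](C)=[CH:1][N+](=O)[O-]>>C[C:6]1(C)[C@@H:4](C(F)(F)F)[CH:2]=[CH:3][CH2:5][C@H:1]1[N+](=O)[O-]`? C5-C1 and C4-C6 are the new bonds, and they join the two molecules. C1-C6 drops to a single bond, and C5-C3 and C2-C4 drop to single bonds as well, while C3-C2 rises to a double bond. The drawn product has a ring of six carbons: C1, C5, C3, C2, C4 and C6.

As drawn, from left to right, this step is a Diels-Alder reaction.

Partner A is `[CH2:5]=[CH:3]/[CH:2]=[CH:4]/C(F)(F)F`, which bears C2, C3, C4 and C5, and partner B is `C[C:6](C)=[CH:1][N+](=O)[O-]`, which bears C1 and C6.

Which groups stand on the reacting atoms? C5 is a methylene end, and C4 carries the trifluoromethyl group. On the other molecule, C1 carries the nitro group and C6 carries two methyl groups. Each new bond therefore joins carbons with different substituents, and that opens a question: do the two bonds have equal lengths at the saddle point?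

The optimised structure, with a single imaginary frequency of 478i cm-1, is endo, with the nitro group as the reference group, and its reacting atoms form a ring of six. It has C5-C1 at 2.16 Å and C4-C6 at 2.35 Å at the transition state. For comparison, the product has C5-C1 measuring 1.52 Å at the product end of the path and C4-C6 measuring 1.57 Å.

How far has each bond come? Bond orders are Wiberg bond orders in the IAO basis and charges are IAO charges, at B3LYP-D3(BJ)/def2-SVP. In the calculation, C5-C1 has made 38% of its change in bond order at the transition state, and C4-C6 has made 34% of its change in bond order.

Where between reactant and product does this point lie? The two forming bonds have made 36% of their change in bond order on average, and this is an early transition state.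

How many stages does the path have? Along the path the bonds change in one stage. The saddle point has a synchronicity of 0.94 at the transition state.

Which pair of frontier orbitals lies closer, and so which partner is placed to give electrons? The gap from the HOMO of partner A to the LUMO of partner B at B3LYP-D3(BJ)/def2-SVP, 4.9 eV, is smaller than the gap from the HOMO of partner B to the LUMO of partner A at B3LYP-D3(BJ)/def2-SVP, 6.0 eV.

How high is the climb to this structure? The level is ωB97M-V/def2-TZVP//B3LYP-D3(BJ)/def2-SVP in the gas phase, the energies are given in free energy (harmonic, 1 atm) and a barrier is counted from the separated molecules, unless something else is named. The calculation gives a barrier of 39.7 kcal/mol at ωB97M-V/def2-TZVP//B3LYP-D3(BJ)/def2-SVP in the gas phase, in free energy (harmonic, 1 atm), above the separated molecules.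

What does it cost, in electronic energy, to bend each partner into shape? The electronic distortion energy of partner A at B3LYP-D3(BJ)/def2-SVP in the gas phase, 21.3 kcal/mol, is larger than that of partner B, 15.8 kcal/mol. Set against this cost, the two distorted partners have an electronic interaction energy of -22.1 kcal/mol between the two distorted partners at the transition state at B3LYP-D3(BJ)/def2-SVP in the gas phase.

Where does the step end? The two sides are separated by a reaction energy of -23.7 kcal/mol at ωB97M-V/def2-TZVP//B3LYP-D3(BJ)/def2-SVP in the gas phase, in free energy (harmonic, 1 atm), between the separate, relaxed molecules of the two sides.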